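Here is the step, class, and you should read it as the forecaster did, from the structures alone: `c1(F)c(C[N:4](CCC)CCC[CH2:3][Br:9])c(cc2c1n(cc(c2=O)C(=O)O)C1CC1)F>>O=c1c2cc(F)c(c(c2n(cc1C(=O)O)C1CC1)F)C[N+:4]1(CCC[CH2:3]1)CCC.[Br-:9]`. The drawing shows a ring closure in which an amine expels bromide from its own chain. What was the forecaster's first thought? The forecaster pictured the lone pair of N4 attacking C3 from the back and expelling bromide.

Now read the drawing with me. In the reactant, N4 carries a propyl group, a benzyl carbon on the fluorinated ring system, and a chain of four carbons that ends in C3, which bears Br9. Two bonds change: N4-C3 forms and C3-Br9 breaks. The product holds a five-membered ring around a positively charged nitrogen, beside a bromide ion.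

What would the barrier have to pay for? The forecaster reasoned that the four-carbon tether would allow a nearly collinear approach of nitrogen, carbon and bromine. It assumed that only a few rotors would be frozen. The forecaster argued that the main cost would be charge separation, with a neutral molecule becoming a cation and an anion. Only the molecule itself would stabilise that developing dipole. Bromide as a good leaving group and the primary carbon C3 should help. The forecaster thought that the fluorinated benzyl group would slightly weaken the donation from N4. From these points the forecaster inferred one figure for the barrier.

And the geometry? The forecaster expected a late transition state. It reasoned that the leaving bromide would have to stretch enough to carry substantial negative charge, so C3-Br9 should be stretched beyond its normal length. It expected N4-C3 to be fairly short.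

Now turn to the numbers. Both energies and geometries are those of a neural network potential named OrbMol v2. The measure is gas-phase free energy (298 K and 1 atm, Grimme's treatment of low modes), from the reactant-side minimum.

How high is the climb? The computation shows a barrier of 26.6 kcal/mol. The blind forecast of 23.0 kcal/mol for the barrier proved 3.6 kcal/mol too low. For the step as a whole, you get a reaction energy of 17.2 kcal/mol, from one end of the path to the other, where the products remain together as an ion pair. The path began from a single initial conformer.

How far have the bonds changed? The bond orders are Wiberg's, computed with GFN2-xTB. The two changing bonds show a bond order of 0.35 for N4-C3 at the transition state and a bond order of 0.54 for C3-Br9.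

What about the lengths? For the breaking bond, the optimised structures have a C3-Br9 separation of 1.95 Å at the path's reactant end and C3-Br9 at 2.50 Å at the saddle point. The guess of 2.60 Å for C3-Br9 came out 0.10 Å too long. For the forming bond, the computed structures have N4-C3 measuring 1.53 Å at the path's end and N4-C3 at 1.98 Å at the saddle point. The guess of 2.05 Å for N4-C3 ended up 0.07 Å too long. The potential approximates ωB97M-V/def2-TZVPD. The reaction energy is uphill only because nothing solvates the ions in the gas phase: in a polar solvent such a ring closure runs downhill, to the ammonium salt.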